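Which bonds have to be made and broken in `N#CCC[C:4](CCC#N)=[O+:8][O-:1].CC[OH:2]>>CC[O:2][C:4](CCC#N)(CCC#N)[O:8][OH:1]`? C4-O2 and O1-H2 have to form, and O2-H2 has to break. The step drawn here, read from left to right, is an addition of the O-H bond of a single water or alcohol molecule across a carbonyl oxide, computed in the gas phase.

A careful reader checks the drawing before trusting any number. In `N#CCC[C:4](CCC#N)=[O+:8][O-:1]` C4 carries two identical chains, each ending in a cyano group, and a double bond to O8. O8 bears the positive charge and O1 the negative one. In `CC[OH:2]` O2 holds the ethyl group and H2. On the right of the arrow, in `CC[O:2][C:4](CCC#N)(CCC#N)[O:8][OH:1]`, C4 has four single bonds: to O2, to O8 and to the two chains. O8 is still joined to O1, and O1 now holds the former H2. C4-O8 drops to a single bond. H2 therefore changes partner, from O2 to O1, and O2 takes C4 as a new neighbour. Every atom of both partners reappears in the right-hand structure.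

Before any number is trusted, its terms need fixing. Unless the sentence names something else, read every energy as electronic energy at B3LYP-D3(BJ)/def2-SVP in the gas phase and every barrier as measured from the complex of the two partners. By bond order is meant the Wiberg bond order in the IAO basis, by charge the IAO charge.

How far apart are C4 and O2, and O1 and H2, and how tight is O2-H2, at the opening of the stretch in which the bonds change? At 3% of the stretch of the path in which the bonds change, the electronic energy at B3LYP-D3(BJ)/def2-SVP in the gas phase is 4.7 kcal/mol above the complex of the two partners, with C4-O2 at 2.30 Å (bond order 0.12), O1-H2 at 1.76 Å (0.13), O2-H2 at 1.00 Å (0.75).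

Where does the transition state lie? The transition state comes at 38% of the stretch of the path in which the bonds change. How high does it stand? The calculation gives a barrier of 7.5 kcal/mol in electronic energy above the complex of the two partners at B3LYP-D3(BJ)/def2-SVP in the gas phase. Beside it stands a barrier of 6.0 kcal/mol in electronic energy above the complex of the two partners at ωB97M-V/def2-TZVP//B3LYP-D3(BJ)/def2-SVP in the gas phase. How far have C4-O2, O1-H2 and O2-H2 come at that transition state? At the transition state the three forming and breaking bonds stand, on average, at 29% of their change in bond order; under 40% counts as early and over 60% as late, so it is early; the per cent of the stretch measures something else, the place on the way. And O1-H2 against O2-H2: has one of them got further there? O1-H2 and O2-H2 are about equally far along at the transition state.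

Do O1-H2 and O2-H2 change together or one after the other? Along the path O1-H2 and O2-H2 change together. Where on the stretch does each of the three bonds reach the midpoint of its change? C4-O2 has made half of its change by 46% of the stretch of the path in which the bonds change; O1-H2 has made half of its change by 46% of that stretch; O2-H2 has made half of its change by 47% of that stretch. The path runs in one stage.

What is left of O2-H2, and how firm are the two new bonds, towards the far side of the stretch? At 98% of the stretch of the path in which the bonds change, the electronic energy at B3LYP-D3(BJ)/def2-SVP in the gas phase is 21.4 kcal/mol below the complex of the two partners, with C4-O2 at 1.46 Å (bond order 0.91), O1-H2 at 0.98 Å (0.79), O2-H2 at 1.81 Å (0.08).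

The path goes on beyond the point at 98% of that stretch: the energy there is still 4.4 kcal/mol above the minimum at the product end of the path. The step has a reaction energy that comes to -25.8 kcal/mol in electronic energy between the minima at the two ends of the path at B3LYP-D3(BJ)/def2-SVP in the gas phase.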